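When the bromodiene meets the cyclopropyl maleimide, how much does the choice between an exo and an endo approach matter to the barrier?

Start with the two molecules as drawn. The diene is `Br[C:1]([CH:9]=[CH2:4])=[CH2:5]`: four carbons in a row, C5, C1, C9 and C4, with the bromine on C1. C5 and C4 are the two methylene ends, the carbons that take the new bonds. The other molecule is `O=C1N(C2CC2)C(=O)[CH:7]=[CH:3]1`, a five-membered imide ring with a cyclopropyl group on nitrogen. Its one carbon-carbon double bond is C3-C7, and each of those two carbons is bonded to a carbonyl carbon. The whole change is `Br[C:1]([CH:9]=[CH2:4])=[CH2:5].O=C1N(C2CC2)C(=O)[CH:7]=[CH:3]1>>O=C1N(C2CC2)C(=O)[C@H:7]2[CH2:5][C:1](Br)=[CH:9][CH2:4][C@@H:3]12`.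

Two bonds form, C4-C3 and C5-C7. In the same step C9-C1 rises to a double bond, while C4-C9, C1-C5 and C3-C7 each drop to a single bond. The bromine stays bonded to C1 throughout and the cyclopropyl group stays on nitrogen. Neither is among the bonds that change, and the two carbonyl groups are carried along as they are. The reacting atoms form a ring of six at the transition state. The product has the imide ring and, fused to it along C3-C7, a new six-membered ring with its double bond at C9-C1.

That list of bonds is common to both paths, and the paths go by name: exo, ending at `O=C1[C@H]2CC(Br)=CC[C@H]2C(=O)N1C1CC1`, and endo, ending at `O=C1[C@H]2CC=C(Br)C[C@H]2C(=O)N1C1CC1`. These products are mirror images, and the hand drawn is arbitrary: each path gives both enantiomers. Three things are open. Do the two new bonds come on at the same pace on each path? How high is each barrier? And what differs between the two transition states?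

Take the exo path first and measure the two forming bonds at its saddle point. C4-C3 at the exo transition state, 2.33 Å, is longer than C5-C7, 2.25 Å. A ruler is one thing and the change in bonding is another. The bond orders are of Wiberg's kind, in the IAO basis, at B3LYP-D3(BJ)/def2-SVP. Which of the two bonds has come further? At the exo transition state, C5-C7 and C4-C3 are about equally far along.

Now the same two contacts on the endo path. C4-C3 at the endo transition state, 2.29 Å, and C5-C7, 2.27 Å, are about the same. And how far has each bond come there? C5-C7 and C4-C3 are about equally far along at the endo transition state.

Next come the heights, the numbers anyone planning this step wants to see. Unless something else is named, an energy here is an electronic energy at ωB97M-V/def2-TZVP on geometries from B3LYP-D3(BJ)/def2-SVP in the gas phase, and a barrier is counted from the separated molecules. Setting the two transition states side by side, going from the exo path to the endo path lowers the barrier in electronic energy above the separated molecules at ωB97M-V/def2-TZVP//B3LYP-D3(BJ)/def2-SVP in the gas phase by 3.1 kcal/mol, from 14.6 kcal/mol to 11.5 kcal/mol. In the calculation, the endo path is favoured over the exo path, of the paths computed.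

What separates the two saddle points? Start with the bond to C3. C4-C3 at the endo transition state, 2.29 Å, is shorter than that bond at the exo transition state, 2.33 Å. Then the other forming bond and the overall progress of the pair: the two paths are about the same in the C5-C7 distance, the mean share of their change in bond order that the two forming bonds have made and the synchronicity, all at the transition state. And where on the path do these saddle points stand? The transition state is early in both paths.

What about the two ring products? The reaction energy in electronic energy between the separate, relaxed molecules of the two sides at ωB97M-V/def2-TZVP//B3LYP-D3(BJ)/def2-SVP in the gas phase on the exo path, -49.7 kcal/mol, is higher than that on the endo path, -51.8 kcal/mol. Between enantiomers, that gap can only come from the conformers computed.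

One last look goes to the same two saddle points, on the method that produced their geometries. The barrier in electronic energy above the separated molecules at B3LYP-D3(BJ)/def2-SVP in the gas phase on the endo path, 4.3 kcal/mol, is lower than that on the exo path, 8.0 kcal/mol.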